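`C/[N:5]=[CH:6]/[CH:3]=[C:4](/c1ccc(Br)cc1)[O:7][C:1](C)=O`

The bonds to be made and broken, N5-C1 and O7-C1, stand in the reaction as drawn: `C/[N:5]=[CH:6]/[CH:3]=[C:4](/c1ccc(Br)cc1)[O:7][C:1](C)=O>>C[N:5](/[CH:6]=[CH:3]\[C:4](c1ccc(Br)cc1)=[O:7])[C:1](C)=O`. The step drawn here, read from left to right, is a 1,5-shift of an acyl group from oxygen to nitrogen. The reactant is an enol ester joined to an imine. Its reacting path of five atoms runs from N5 through C6, C3 and C4 to O7. N5 carries a methyl group and is double-bonded to C6, and the methyl group lies trans to C3 across that double bond. C6 and C3 each bear one hydrogen. C3 is double-bonded to C4, with C6 and O7 cis across the C3-C4 double bond. C4 also carries a para-bromophenyl group. O7 is bonded to C1, the carbonyl carbon of an acetyl group. The product is an amide and an aryl ketone in one molecule, linked through an alkene. N5-C1 is the new bond and O7-C1 is lost, as C1 passes from O7 to N5. C1 is an ester carbonyl carbon in the reactant and an amide carbonyl carbon in the product. N5 ends with three single bonds, to the methyl group, C1 and C6. N5-C6 drops to a single bond, and C6-C3 rises to a double bond, with N5 and C4 cis across it. C3-C4 drops to a single bond, and C4-O7 rises to a double bond, the carbonyl of the ketone. Neither side carries a formal charge. Each reaction energy is taken between the reactant and the product, each at its lowest located minimum; both levels are run on one set of geometries, from B3LYP-D3(BJ)/def2-SVP; electronic energies in the gas phase are used throughout. This step's reaction energy is -11.4 kcal/mol at B3LYP/def2-SVP and -12.7 kcal/mol at B3LYP-D3(BJ)/def2-SVP: a shift of -1.3 kcal/mol. Among the 156 steps counted for this class, shifts run from -5.6 kcal/mol to -1.0 kcal/mol in eight cases of ten, with a median of -2.9 kcal/mol; this step, one of those counted, lies inside that span. For a further step of this class, the reaction energy at B3LYP-D3(BJ)/def2-SVP is estimated as the one at B3LYP/def2-SVP less 2.9 kcal/mol, allowing 2.7 kcal/mol (how far the span above reaches from its median); what the margin covers is the shift's spread among the counted steps, not the error of either level. Applied to this step, the rule turns -11.4 kcal/mol into -14.3 kcal/mol (less 2.9 kcal/mol), against -12.7 kcal/mol at B3LYP-D3(BJ)/def2-SVP; the difference, 1.6 kcal/mol, is inside the margin.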